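How high is the barrier for this step? We begin at the board with the drawing: `[Au+:1]<-1(<-[P:5](C)(c2ccccc2)C)<-[C:6](C)#[C:4]1c1cccc(C(/C=C2/C(=O)Nc3ccccc3N2)=[O:2])c1[NH2:3]>>[Au:1]([C:4]1c2c(c(C(/C=C3\Nc4c(NC3=O)cccc4)=[O:2])ccc2)[NH2+:3][C:6]=1C)<-[P:5](C)(C)c1ccccc1`. The energies and coordinates are those of OrbMol v2, a neural network potential. We read the metal first. The ligands on Au1 at the start include dimethylphenylphosphine, and the same gold atom holds the alkyne side-on through C4 and C6. C6 carries a methyl group, and C4 carries a benzene ring. On that ring the neighbouring carbon holds the amino nitrogen N3, which bears H3 and another hydrogen. The next ring carbon along holds a ketone with oxygen O2, and beyond the ketone an alkene leads to a lactam ring fused to a further benzene ring. The step is the closure of a five-membered ring by a neighbouring heteroatom on a gold-bound alkyne. By the drawing, C6-N3 forms, and Au1-C6 breaks. In the end form Au1 holds P5 and C4, and the new ring contains N3, C6, C4 and the benzene carbons between them. N3 there is an ammonium nitrogen with H3 and its other hydrogen. The complex bears a single positive charge in all, and no counterion was included.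

The drawing leaves the shape open. How far apart do N3 and C6 stand at the transition state, and how firmly does Au1 keep C6 by then? Does Au1 settle onto C4, and how does the alkyne respond? What happens to the angles at C4 and at Au1, and does the bond to P5 change? Does H3 keep its contact with O2 along the way? We walk the points in turn. At the transition state C6-N3 is 2.32 Å, in the product form 1.50 Å. Au1-C6 moves from 2.28 Å in the reactant form to 2.71 Å in the transition state and to 3.07 Å in the product form. At the saddle point Au1-C4 comes to 2.11 Å; it is 2.32 Å in the reactant form and 2.07 Å in the product form. C4-C6 moves from 1.23 Å through 1.26 Å at the saddle point to 1.34 Å. The angle Au1-C4-C6 reads 104° at the transition state, against 73° in the reactant form and 127° in the product form. The angle P5-Au1-C4 is 176° at the transition state and 179° in the product form. Au1-P5 goes from 2.29 Å in the reactant form to 2.30 Å at the transition state and to 2.31 Å in the product form. H3···O2 is 1.9 Å in the reactant form, 1.9 Å at the saddle point and 2.2 Å in the product form.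

Now we turn to the energies. OrbMol v2 aims to copy ωB97M-V/def2-TZVPD, and a small network trained at that level on like steps corrected its electronic energies. The electronic energies hold no zero-point energy. Counting starts at the first minimum, with gas-phase electronic energy, unless said otherwise. On the board we write a 14.1 kcal/mol barrier in electronic energy. The barrier rests on a single starting conformer. Counted from the start, the final form is 13.9 kcal/mol lower in electronic energy, and we note a return barrier of 28.0 kcal/mol in electronic energy. Beside these we set a free energy barrier of 14.7 kcal/mol at 298 K and one atmosphere (low modes treated after Grimme). In free energy at 298 K the end lies at -9.8 kcal/mol against the start. The correction enters the electronic energy only, and the thermal terms are the potential's own.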